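At the reactant end of the path, before any bond has started to change, there are two molecules, and the whole change as drawn is `CCC[C:2](=[C:8]=[O:5])[C:1](C)=[O:7].FC(F)(F)[CH:9]=[O:3]>>CCC[C:2]1=[C:1](C)[O:7][C@@H:9](C(F)(F)F)[O:3][C:8]1=[O:5]`. As drawn, from left to right, this step is a [4+2] cycloaddition of an alpha-oxoketene with a carbonyl compound to a 1,3-dioxin-4-one.

Take the alpha-oxoketene, `CCC[C:2](=[C:8]=[O:5])[C:1](C)=[O:7]`, atom by atom. C2 bears a propyl chain, and it has a double bond to C8 and a single bond to C1. C8 carries no substituent of its own: it has its double bond to C2 and a second double bond to O5, and these three atoms make up the ketene unit. C1 is a ketone carbon, bearing a methyl group and a double bond to O7. The reacting atoms of this molecule form a chain of four, O7, C1, C2, C8. O7 and C8 are the two ends of that chain, and the two atoms of the aldehyde close the gap between them.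

The aldehyde is `[O:3]=[CH:9]C(F)(F)F`. Its C9 bears one hydrogen and the trifluoromethyl group, and it has a double bond to O3.

Two new bonds join the molecules. O7-C9 forms between the ketone oxygen and the aldehyde carbon. C8-O3 forms between the ketene carbon and the aldehyde oxygen. No atom is lost in this step: the product, `CCCC1=C(C)O[C@@H](C(F)(F)F)OC1=O`, holds every atom of both molecules.

The drawn structures also show a shift of bond orders along the chain. O7-C1 drops to a single bond. C1-C2 rises to a double bond. C2-C8 drops to a single bond. C9-O3 drops to a single bond.

Read round the product, the ring runs C2, C1, O7, C9, O3, C8 and back to C2: six atoms, of which four are carbons and two are oxygens. O5 stays outside the ring, as a carbonyl oxygen on C8. The substituents stay on their carbons: the propyl chain on C2 and the methyl group on C1, at the two ends of the new ring double bond. C9 now has two ring oxygens, O7 and O3, beside its hydrogen and its trifluoromethyl group, and it is the one stereocentre of the product.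

Counted from the complex of the two partners, the energies are electronic, at B3LYP-D3(BJ)/def2-SVP in the gas phase; how far a bond has come is measured by the share made of its change in Wiberg bond order from end to end of the path. 9.7 kcal/mol up to the saddle point, -26.3 kcal/mol from end to end of the path. The saddle point has O7-C9 at 1.96 Å (bond order 0.31) and C8-O3 at 2.10 Å (bond order 0.20). 25%: so far, on the mean, the two forming bonds have come at the saddle point; over 91 steps of the class, computed alike, the median is 24%, and the middle eight tenths run from 21% to 31%: this step lies inside that span. Cut in two at their median reaction energy, -23.1 kcal/mol, these steps part so: the more downhill half has its saddle points at a median of 23%, the other half at 27%: in this class the bonds have come less far at the saddle points of the more downhill steps; this step is of the more downhill half. Three classes, computed alike and ordered by their median reaction energies, each with that median and, behind it, the median of how far the bonds have come at its saddle points: 229 steps of the kind a diimide reduction of an alkene: -71.4 kcal/mol, 21%; this step's own class, 91 steps: -23.1 kcal/mol, 24%; 34 steps of the kind a sulfoxide syn elimination: +1.1 kcal/mol, 50%. A next step of this step's class has 7 points to allow for around the class's median: eight of ten or more of its steps keep within that; less far the more downhill that next step is. At the more reliable ωB97M-V/def2-TZVP the median reaction energy for the sulfoxide syn elimination would be about +10 kcal/mol in place of +1.1 kcal/mol.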